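`FC(F)[C:7]#[N+:5][S-:3].C[C:1](C)=[CH:2]C1CC1`

Two bonds form in this step, C7-C1 and S3-C2. C7-N5 drops from a triple to a double bond, and C1-C2 drops to a single bond. The partner `C[C:1](C)=[CH:2]C1CC1` is common to both members of the pair. The other partner is `FC(F)[C:7]#[N+:5][S-:3]` in the difluoromethyl member and `C[C:7]#[N+:5][S-:3]` in the methyl member. The one change is the group on C7, and C7 is itself an atom that takes on a new bond in this step.

What does the exchange of difluoromethyl for methyl do to the barrier? Does it show at C7-C1, the bond to the carbon that carries the group, or also at S3-C2, on the sulfur end of the same partner? Throughout, barriers are counted from the separated molecules; unless something else is named they are given in electronic energy, in the gas phase, at ωB97M-V/def2-TZVP//B3LYP-D3(BJ)/def2-SVP. In the calculation, going from the difluoromethyl member to the methyl member raises the barrier in electronic energy above the separated molecules at ωB97M-V/def2-TZVP//B3LYP-D3(BJ)/def2-SVP in the gas phase by 5.1 kcal/mol, from 8.8 kcal/mol to 13.9 kcal/mol.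

The bond at the carbon bearing the group is the one to look at next. The difluoromethyl member shows C7-C1 at 2.22 Å at the transition state of the difluoromethyl member, and the methyl member has C7-C1 at 2.25 Å at the transition state of the methyl member. How do the two members stand at the sulfur end? S3-C2 at the transition state of the difluoromethyl member, 3.00 Å, is longer than that bond at the transition state of the methyl member, 2.77 Å.

In what follows, the bond orders are of Wiberg's kind, in the IAO basis, at B3LYP-D3(BJ)/def2-SVP. How far has each new bond come? The two members are about the same in the share of its change in bond order that C7-C1 has made and the share of its change in bond order that S3-C2 has made, all at the transition state. As for the place of the saddle point on the path, the transition state is early in both members.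

The step ends in the five-membered ring, and the reaction energy in electronic energy between the separate, relaxed molecules of the two sides at ωB97M-V/def2-TZVP//B3LYP-D3(BJ)/def2-SVP in the gas phase for the methyl member, -49.4 kcal/mol, is higher than that for the difluoromethyl member, -60.6 kcal/mol. The energies of the optimised structures themselves offer a second pair of barriers: the barrier in electronic energy above the separated molecules at B3LYP-D3(BJ)/def2-SVP in the gas phase for the difluoromethyl member, 1.7 kcal/mol, is lower than that for the methyl member, 8.8 kcal/mol.

Does the S3-C2 distance at the transition state go along with the barrier here?

In this pair the lower barrier in electronic energy above the separated molecules at ωB97M-V/def2-TZVP//B3LYP-D3(BJ)/def2-SVP in the gas phase goes with the longer S3-C2 distance at the transition state.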